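Student: If I hang a cyano group on the nitrogen of this aminomethyl vinyl ether, what happens to the four-centre step that releases formaldehyde?

Tutor: Read the drawings before anything else. The hydrogen member is `C=[CH:6][O:4][CH2:3][NH2:8]`, and the cyano member is `C=[CH:6][O:4][CH2:3][NH:8]C#N`. In both, O4 joins the vinyl carbon C6 to the methylene carbon C3, and C3 carries N8. The products are `[O:4]=[CH2:3]` and an enamine, `C=[CH:6][NH2:8]` or `C=[CH:6][NH:8]C#N`. Between reactant and product N8-C6 forms, C6-O4 breaks and C3-N8 breaks, and the four reacting atoms make a ring of four at the saddle point. The varied group sits directly on N8, an atom that takes on one bond and gives up another. How high is each barrier? What does each of the three bonds look like at the saddle point?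

For the energies, the level is B3LYP-D3/TZVP in the gas phase and the energies are given in electronic energy, unless something else is named; a barrier is counted from the reactant as the data set optimised it on its own. The energies are the RGD1 data set's own, at B3LYP-D3/TZVP; the set assigned each saddle point to its reaction with a trained classifier and reports no path followed from any of them at a DFT level; bond orders and charges are ours, at B3LYP-D3(BJ)/def2-SVP on the data set's geometries. With that in hand: from the hydrogen member to the cyano member the barrier in electronic energy at B3LYP-D3/TZVP in the gas phase (above the reactant as the data set optimised it on its own) goes up by 14.4 kcal/mol, from 58.1 kcal/mol to 72.5 kcal/mol.

Now the two saddle points, bond by bond. The cyano group stands on N8. The bond to ask about at once is the new one, N8-C6: N8-C6 at the transition state of the hydrogen member, 1.69 Å, is shorter than that bond at the transition state of the cyano member, 1.77 Å. The other bond at N8 is the one to C3: C3-N8 at the transition state of the hydrogen member, 1.51 Å, is shorter than that bond at the transition state of the cyano member, 1.59 Å. Then comes the bond that does not touch N8: C6-O4 at the transition state of the cyano member, 1.89 Å, is longer than that bond at the transition state of the hydrogen member, 1.74 Å.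

How far has each bond changed? A word on terms: by bond order is meant the Wiberg bond order in the IAO basis, at B3LYP-D3(BJ)/def2-SVP on the data set's geometries. Within the hydrogen member, at the transition state of the hydrogen member, N8-C6 is further along than C3-N8, and at the transition state of the hydrogen member, C3-N8 is less advanced than C6-O4. Within the cyano member, at the transition state of the cyano member, C6-O4 and N8-C6 are about equally far along, and at the transition state of the cyano member, N8-C6 is further along than C3-N8. Averaged over the three bonds, the mean share of their change in bond order that the three forming and breaking bonds have made at the transition state of the hydrogen member, 39%, is smaller than that at the transition state of the cyano member, 45%. On position, the transition state of the hydrogen member is early, whereas the transition state of the cyano member is central. On how evenly the bonds change, the synchronicity at the transition state of the cyano member, 0.75, is larger than that at the transition state of the hydrogen member, 0.69.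

Where do the products lie? The computed result is that the reaction energy in electronic energy at B3LYP-D3/TZVP in the gas phase (between the molecules of the two sides, each as the data set optimised it on its own) for the hydrogen member, 8.6 kcal/mol, is lower than that for the cyano member, 11.8 kcal/mol.

Does the N8-C6 distance at the saddle point go along with the barrier in this pair?

In this pair the lower barrier in electronic energy at B3LYP-D3/TZVP in the gas phase goes with the shorter N8-C6 distance at the transition state.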